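`[Pd+:3]<-1(<-[P:1](c2ccccc2)(c2ccccc2)CC[P:5]1(c1ccccc1)c1ccccc1)[CH2:6][CH2:4]c1c(NC(=O)c2cnn3c2cc(cc3)N(C)C)cccc1`

Pd3 carries P1, P5 and the alkyl carbon C6; C4 follows C6 and carries an aryl ring with an amide arm at its ortho position. The amide nitrogen sits on that ring, and its carbonyl leads to a fused bicyclic heterocycle with a dimethylamino group. Here is the step: `[Pd+:3]<-1(<-[P:1](c2ccccc2)(c2ccccc2)CC[P:5]1(c1ccccc1)c1ccccc1)[CH2:6][CH2:4]c1c(NC(=O)c2cnn3c2cc(cc3)N(C)C)cccc1>>[PdH+:3]<-1<-2(<-[CH2:6]=[CH:4]1c1c(cccc1)NC(=O)c1cnn3c1cc(cc3)N(C)C)<-[P:5](c1ccccc1)(CC[P:1]2(c1ccccc1)c1ccccc1)c1ccccc1`. The step is the loss of a beta hydrogen from a cationic palladium alkyl to the metal. The ligands on Pd3 at the start include bis(diphenylphosphino)ethane. Both geometries and energies rest on OrbMol v2, which is a neural network potential. At the start H4 and C4 are held by Pd3 in an agostic contact that is not drawn. By the drawing, Pd3-H4 forms, and C4-H4 breaks; C4 joins Pd3 as part of the bound alkene. At the start C6 stands across Pd3 from P5, at the end the former H4 from P1, and no rearranged form was examined. The whole is a singly charged cation, computed without a counterion.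

A forecaster worked from the drawing, the type of step and a note on the start, with no number in hand, and judged that the metal already held much of its contact with H4, leaving the step only to slide H4 from C4 onto Pd3 with little reorganisation and a small barrier. The forecaster took the rigid chelate to keep the square plane intact, and reasoned that H4 would end opposite a phosphorus, an unhappy place for a hydride, which pushed the alkene hydride form slightly uphill of the starting form. The aryl ring on C4 was thought to help a little by sharing in the new double bond, though its ortho amide was expected to twist the ring and limit that help. The cationic metal was judged to hold the alkene strongly through donation with little given back, and the electron-rich amide arm to add only a faint, mostly non-specific stabilisation along the path. With a mildly uphill step, the forecaster placed the saddle late, with the new metal-hydrogen bond almost complete and C4-H4 stretched well past its starting length.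

Here is what the calculation found. C4-H4 is 1.20 Å in the starting form and 1.71 Å at the top of the barrier. For C4-H4 in the transition structure the guess was 1.50 Å, 0.21 Å too short. Pd3-H4 is 1.59 Å at the top of the barrier and 1.57 Å in the final form. The guess for Pd3-H4 at the transition state, 1.62 Å, turned out 0.03 Å too long. Pd3-C4 passes from 2.31 Å in the starting form to 2.27 Å at the top of the barrier. The rest of the frame moved as well. Pd3-C6 goes from 2.03 Å through 2.14 Å at the top of the barrier to 2.29 Å. At the top of the barrier C6-C4 is 1.41 Å; it is 1.49 Å in the starting form and 1.37 Å in the final form. Pd3-P1 passes from 2.25 Å through 2.32 Å at the top of the barrier to 2.35 Å. Pd3-P5 measures 2.29 Å at the top of the barrier, against 2.35 Å in the starting form and 2.25 Å in the final form.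

The energy side comes next. OrbMol v2 imitates ωB97M-V/def2-TZVPD, and a small network trained at that level on like steps corrected the electronic energies. Now the figures, in order. The measure is gas-phase electronic energy, from the first minimum, unless said otherwise. The step takes a climb of 6.5 kcal/mol in electronic energy to the saddle point. The path began from one starting conformer. The guess of 5.0 kcal/mol for the barrier in electronic energy turned out 1.5 kcal/mol too low. The step also carries a barrier of 6.1 kcal/mol in free energy (298 K, one atmosphere, low modes treated after Grimme). The thermal terms were taken from the uncorrected potential. Zero-point energy is missing from the electronic energies, and a hydrogen moves in this step. The second minimum sits 3.1 kcal/mol above the first in electronic energy. For end minus start in electronic energy the forecast stood at 3.0 kcal/mol, 0.1 kcal/mol too low. The free energy of the step at 298 K comes to 3.0 kcal/mol.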